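`COc1ccc([C:3]2=[CH:9][S:2][C@@H:6]2C)cc1>>COc1ccc(/[C:3]([CH:9]=[S:2])=[CH:6]\C)cc1`

`C[C@H:6]1[S:2][CH:9]=[C:3]1C(F)(F)F>>C/[CH:6]=[C:3](\C(F)(F)F)[CH:9]=[S:2]`

Each of the two reactions drawn here, read from left to right, is a four-electron ring opening of a 2H-thiete.

One group on C3 is the single change between the two starting molecules. The 4-methoxyphenyl member has a benzene ring there, joined to C3 through one ring carbon and bearing a methoxy group on the opposite ring carbon. The trifluoromethyl member has a carbon bearing three fluorines in that place. The rest of the two molecules is drawn alike: a four-membered ring of S2, C9, C3 and C6, with a double bond between C9 and C3. C9 carries one hydrogen, and C6 is a stereocentre carrying a hydrogen and a methyl group. In both reactions S2-C6 breaks and the ring opens. S2-C9 rises to a double bond, C3-C6 rises to a double bond, and C9-C3 drops to a single bond. The changed group thus sits on a reacting atom: C3 neither gains nor loses a neighbour, yet it is joined directly to C6, one end of the bond that breaks. Each product is an open-chain thioaldehyde, with S2 at one end of the chain and the methyl group on C6 at the other, and the changed group remains on C3.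

For either member a barrier is the height above the reactant at its lowest located minimum; the numbers compared are barriers at B3LYP-D3(BJ)/def2-SVP in the gas phase; a gap is called only where it is larger than 1.0 kcal/mol; each structure is optimised at B3LYP-D3(BJ)/def2-SVP, and the harmonic frequencies are computed on it at the same level; 298.15 K and 1 atm, ideal gas, are the conditions of the free energies.

In electronic energy, the 4-methoxyphenyl member has a barrier of 22.3 kcal/mol and the trifluoromethyl member one of 21.5 kcal/mol: 0.8 kcal/mol apart, and so too close to call.

The 4-methoxyphenyl member's barrier stands at 20.8 kcal/mol and the trifluoromethyl member's at 19.7 kcal/mol in free energy, a gap of 1.1 kcal/mol with the trifluoromethyl member as the lower.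

Going from electronic energy to free energy, the barrier of the 4-methoxyphenyl member moves by -1.5 kcal/mol, that of the trifluoromethyl member by -1.8 kcal/mol; taken as the trifluoromethyl member's barrier less the 4-methoxyphenyl member's, the gap is -0.8 kcal/mol in electronic energy and -1.1 kcal/mol in free energy, a move of 0.3 kcal/mol.

Taking the counted pairs of the class together, 114 pairs of 91 reactions, by size, the median move is 1.2 kcal/mol for a barrier and 0.2 kcal/mol for a gap, and eight gaps of ten move by 0.5 kcal/mol or less; 72 of the pairs have a gap that is called in electronic energy: in free energy the order is kept in 69 of these, turned round in none and too close to call in 3; this pair is one of those counted.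

As for a further pair of this class, carry the gap over from electronic energy to free energy unchanged and allow 0.5 kcal/mol, which covers eight cases of ten; a single barrier is another matter: its median move, 1.2 kcal/mol, is at least twice the gap's, 0.2 kcal/mol; the 0.5 kcal/mol comes from the spread of the gaps' moves and says nothing of the error of the harmonic treatment.

Worked on this pair: a move of 0.3 kcal/mol, within the allowance of 0.5 kcal/mol; in electronic energy the two are too close to call; in free energy the trifluoromethyl member has the lower barrier.

How often such an estimate holds was counted on some computed cases of the class; for further cases it may hold less often.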